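`C[C@H:3]([C:2](=O)O)/[CH:5]=[CH:4]\N`

Take nothing on trust here; begin with what is drawn. The bonds change within a ring of four atoms, C2, C3, C4 and C5. In the reactant `C[C@H:3]([C:2](=O)O)/[CH:5]=[CH:4]\N` the carbon C3 carries a methyl group, the carboxyl carbon C2 and the alkene carbon C5. C5 is joined by a double bond to C4, and C4 bears the amino group. In the product `C[C@H:3]1[C@H:4](N)[C@@H:5]1[C:2](=O)O` the atoms C3, C4 and C5 make a three-membered ring, and the carboxyl group stands on C5. Read bond by bond: C3-C4 forms, C2-C5 forms, C3-C2 breaks, and C5-C4 drops to a single bond. The carboxyl group moves from one carbon to its neighbour, and the ring closes in the same step.

What has to be known? Where on the path does the transition state lie? Do the bonds change one after the other, and in which sequence? How high is the barrier? None of this can be read from the drawings.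

Two conventions must be fixed beforehand. On the bonds, the charges are IAO charges and the bond orders are of Wiberg's kind, in the IAO basis. On the energies, energies are given in electronic energy at B3LYP-D3(BJ)/def2-SVP in the gas phase, unless something else is named, and a barrier is counted from the minimum at the reactant end of the path.

The carboxyl carbon is the atom to watch at the outset, held by C3 and bound for C5. How does it stand between its two partners, and what is the distance across the ring that has to close? The calculation finds that at 25% of the stretch of the path in which the bonds change the electronic energy at B3LYP-D3(BJ)/def2-SVP in the gas phase is 65.1 kcal/mol above the minimum at the reactant end of the path, with C3-C4 at 2.45 Å (bond order 0.07), C2-C5 at 1.62 Å (0.69), C3-C2 at 1.52 Å (0.90).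

Is there a definite sequence for the migrating group? In the computed path, along the path C2-C5 changes before C3-C2. And the ring closure, set against the arrival of the carboxyl carbon? Here along the path C3-C4 lags behind C2-C5. Does that sequence divide the path into parts? By the computed bond orders, along the path the bonds change in one stage.

Now the position of the saddle point: the transition state comes at 42% of the stretch of the path in which the bonds change. A position alone says nothing on the state of the bonds, and on that judged by how far the bond changes have come, the transition state is central.

Next, look just beyond the saddle point. What remains of the old bond from C3 to the carboxyl carbon, and where do the two ends of the closing ring stand? The optimised path shows that at 49% of the stretch of the path in which the bonds change the electronic energy at B3LYP-D3(BJ)/def2-SVP in the gas phase is 70.2 kcal/mol above the minimum at the reactant end of the path, with C3-C4 at 2.27 Å (bond order 0.38), C2-C5 at 1.48 Å (0.94), C3-C2 at 1.87 Å (0.42).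

That leaves the height of the climb. The top of this path corresponds to a 71.6 kcal/mol barrier in electronic energy above the minimum at the reactant end of the path at B3LYP-D3(BJ)/def2-SVP in the gas phase. A sceptic asks for a second opinion on the same geometries, and it comes out as a 73.7 kcal/mol barrier in electronic energy above the minimum at the reactant end of the path at ωB97M-V/def2-TZVP//B3LYP-D3(BJ)/def2-SVP in the gas phase.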